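What is the barrier of this step, and what does the number become as one kind of energy replaces another?

In the drawn reaction `CC[C:9](CC)([CH2:2]C(C)=O)[Se@@:4](C)=[O:1]>>CC[C:9](CC)=[CH:2]C(C)=O.C[Se:4][OH:1]`, C9 carries two ethyl groups and Se4, which itself bears a methyl group and O1. C2, the neighbour of C9, carries H2 and an acetyl group. On the right, the former H2 stands on O1 in a separate molecule, and the acetyl group stays on C2. H2-O1 forms, H2-C2 breaks and C9-Se4 breaks; C2-C9 rises to a double bond and Se4-O1 drops to a single bond.

The step drawn here, read from left to right, is a selenoxide syn elimination.

The forecaster reasoned that a fully substituted C9 should let the selenium group leave readily. The forecaster reasoned that the neighbouring carbonyl should acidify H2 and delocalise the charge building on C2. The forecaster concluded that these features should make the step easy. The forecaster reasoned that the weak C9-Se4 bond would be traded for a conjugated carbon-carbon pi bond and a strong H2-O1 bond, and that the reaction should be downhill. It argued that fragmentation into two molecules would limit the apparent release.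

For the numbers, unless something else is named, barriers are counted from the reactant at its lowest located minimum and given in electronic energy, in the gas phase, at ωB97M-V/def2-TZVP//B3LYP-D3(BJ)/def2-SVP. The calculation gives an 18.2 kcal/mol barrier at ωB97M-V/def2-TZVP//B3LYP-D3(BJ)/def2-SVP in the gas phase, in electronic energy, above the reactant at its lowest located minimum. The blind forecast of 17.0 kcal/mol for the barrier in electronic energy above the reactant at its lowest located minimum at ωB97M-V/def2-TZVP//B3LYP-D3(BJ)/def2-SVP in the gas phase lies 1.2 kcal/mol under the calculated value and counts as a hit.

The first move away from the bare electronic energy brings in the vibrations at their zero point, which leaves a 14.9 kcal/mol barrier at ωB97M-V/def2-TZVP//B3LYP-D3(BJ)/def2-SVP in the gas phase, in electronic energy with zero-point energy, above the reactant at its lowest located minimum. The enthalpy of activation is the heat content of the transition state minus that of the reactant, with zero-point and thermal vibrational energy added to the electronic energy. For this step that quantity comes to a 14.8 kcal/mol barrier at ωB97M-V/def2-TZVP//B3LYP-D3(BJ)/def2-SVP in the gas phase, in enthalpy, above the reactant at its lowest located minimum. Free energy then brings a 14.6 kcal/mol barrier at ωB97M-V/def2-TZVP//B3LYP-D3(BJ)/def2-SVP in the gas phase, in free energy (harmonic, 1 atm), above the reactant at its lowest located minimum. Treating the low modes separately gives a 14.7 kcal/mol barrier at ωB97M-V/def2-TZVP//B3LYP-D3(BJ)/def2-SVP in the gas phase, in free energy (low modes after Grimme, 1 atm), above the reactant at its lowest located minimum. The standard state comes next: the harmonic treatment shows a 14.6 kcal/mol barrier at ωB97M-V/def2-TZVP//B3LYP-D3(BJ)/def2-SVP in the gas phase, in free energy (harmonic, 1 M), above the reactant at its lowest located minimum, and the low-mode treatment shows a 14.7 kcal/mol barrier at ωB97M-V/def2-TZVP//B3LYP-D3(BJ)/def2-SVP in the gas phase, in free energy (low modes after Grimme, 1 M), above the reactant at its lowest located minimum.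

Now to where the step leads. The path ends at a -7.5 kcal/mol reaction energy at ωB97M-V/def2-TZVP//B3LYP-D3(BJ)/def2-SVP in the gas phase, in electronic energy, between the minima at the two ends of the path. The geometry method shows a -11.5 kcal/mol reaction energy at B3LYP-D3(BJ)/def2-SVP in the gas phase, in electronic energy, between the minima at the two ends of the path. The separated products show a -1.8 kcal/mol reaction energy at ωB97M-V/def2-TZVP//B3LYP-D3(BJ)/def2-SVP in the gas phase, in electronic energy, between the separate, relaxed molecules of the two sides. The blind forecast of -10.0 kcal/mol for the reaction energy in electronic energy between the separate, relaxed molecules of the two sides at ωB97M-V/def2-TZVP//B3LYP-D3(BJ)/def2-SVP in the gas phase lies 8.2 kcal/mol under the calculated value.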